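In `Clc1ccc([C:3]#[N+:7][S-:2])cc1.N#CC[CH:8]=[CH2:4]>>N#CC[C@H:8]1[S:2][N:7]=[C:3](c2ccc(Cl)cc2)[CH2:4]1`, a para-chlorophenyl group sits on C3, a cyanomethyl group sits on C8, and C4 is a methylene end, while S2 and N7 carry no substituent. The step drawn here, read from left to right, is a 1,3-dipolar cycloaddition of a nitrile sulfide to an alkene.

The left side holds two molecules. The nitrile sulfide is a three-atom chain in which C3 is triply bonded to N7 and N7 is singly bonded to S2, with a formal plus charge on N7 and a formal minus charge on S2. The second molecule is an alkene with a cyano group at the end of its cyanomethyl arm. C4 and C8 share the double bond of this alkene, with two hydrogens on C4 and one on C8.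

The right side holds one molecule, a five-membered ring of S2, N7, C3, C4 and C8, in which the sulfur is bonded to the nitrogen. Two bonds are new on this side. C3-C4 forms between the nitrile carbon and the methylene end. S2-C8 forms between the sulfur and the carbon bearing the cyanomethyl group. No pair of bonded atoms comes apart. C4-C8 drops to a single bond. C3-N7, a triple bond on the left, is drawn as a double bond in the ring. The product is drawn with no formal charge on any atom. C8 is a stereocentre with one defined configuration, holding S2, C4, the cyanomethyl group and one hydrogen.

All energies are electronic energies in the gas phase; one set of geometries, optimised at B3LYP-D3(BJ)/def2-SVP, serves both levels; reaction energies are differences between the separate, relaxed molecules of the two sides. At M06-2X/def2-TZVP this step's reaction energy is -47.8 kcal/mol; at ωB97M-V/def2-TZVP it is -53.9 kcal/mol; the shift is -6.1 kcal/mol. Among the 792 steps counted for this class, shifts run from -6.6 kcal/mol to -5.3 kcal/mol in eight cases of ten, with a median of -6.0 kcal/mol; this step is among those counted and lies inside that span. With a further step of this class in hand, its reaction energy at M06-2X/def2-TZVP less 6.0 kcal/mol stands for the one at ωB97M-V/def2-TZVP, give or take 0.7 kcal/mol (how far that span reaches from its median); such a margin covers the move from one level to the other and says nothing of the error left at the second. Applied to this step, the rule turns -47.8 kcal/mol into -53.8 kcal/mol (less 6.0 kcal/mol), against -53.9 kcal/mol at ωB97M-V/def2-TZVP; the two values lie 0.1 kcal/mol apart, inside the margin.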